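I start with the structure as drawn: `C[C@:2]1([CH:5]=O)[CH:8]=[CH:3][CH:1]=[C:9]1C(=O)C(F)(F)F`. The molecule holds one carbon ring with five members and two double bonds. C2 is the ring's only saturated carbon. It carries a methyl group and a formyl group, and C5 is the carbon of that formyl group. C2 has two ring neighbours, C8 and C9. C8 carries a hydrogen. C9 carries a trifluoroacetyl group, whose carbonyl carbon is bonded straight to the ring. The ring's double bonds are C8-C3 and C9-C1, and a single bond joins C1 and C3.

C5 is the atom that moves. It leaves C2 on both routes, and it has two neighbouring ring carbons to land on.

One route is the shift onto the substituted carbon: `C[C@:2]1([CH:5]=O)[CH:8]=[CH:3][CH:1]=[C:9]1C(=O)C(F)(F)F>>C[C:2]1=[CH:8][CH:3]=[CH:1][C@@:9]1(C(=O)C(F)(F)F)[CH:5]=O`. C5-C9 forms and C5-C2 breaks. C2-C8 rises to a double bond, and so does C1-C3. C9-C1 drops to a single bond, and so does C3-C8. C9 ends up holding both the formyl group and the trifluoroacetyl group.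

The other route is the shift away from the group: `C[C@:2]1([CH:5]=O)[CH:8]=[CH:3][CH:1]=[C:9]1C(=O)C(F)(F)F>>C[C:2]1=[C:9](C(=O)C(F)(F)F)[CH:1]=[CH:3][C@@H:8]1[CH:5]=O`. C5-C8 forms and C5-C2 breaks. C2-C9 rises to a double bond, and so does C3-C1. C8-C3 drops to a single bond, and so does C1-C9. C8 ends up holding the formyl group and its hydrogen, and the trifluoroacetyl group stays on C9.

Each route makes one bond and breaks one bond, both at C5. The methyl group stays on C2 in both. Both products hold one ring with five members and two double bonds.

Three questions stand open. What are the distances at C5 at each transition state? How high is each barrier? What sets the two transition states apart?

One definition comes in here: by bond order is meant the Wiberg bond order in the IAO basis, by charge the IAO charge, at B3LYP-D3(BJ)/def2-SVP.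

I begin with the shift onto the substituted carbon. Its transition state has the s-trans shape: the non-reacting carbonyl group on C9 has its oxygen on the side of its bond to C9 away from the double bond C9-C1. Now the two bonds on C5 in the optimised structure. C5-C9 at the transition state of the shift onto the substituted carbon path, 1.90 Å, is shorter than C5-C2, 1.96 Å.

I turn to the shift away from the group and look at the same carbon. C5-C8 at the transition state of the shift away from the group path, 1.90 Å, and C5-C2, 1.93 Å, are about the same. As for the place on the path, the transition state is central in both paths.

Next come the heights. What follows is electronic energy at ωB97M-V/def2-TZVP on geometries from B3LYP-D3(BJ)/def2-SVP in the gas phase wherever nothing else is named, with each barrier counted from the reactant at its lowest located minimum. I set the two transition states side by side. Going from the shift away from the group path to the shift onto the substituted carbon path raises the barrier in electronic energy above the reactant at its lowest located minimum at ωB97M-V/def2-TZVP//B3LYP-D3(BJ)/def2-SVP in the gas phase by 1.9 kcal/mol, from 14.6 kcal/mol to 16.5 kcal/mol. With both heights in hand, I can state the verdict: the shift away from the group path is favoured over the shift onto the substituted carbon path, of the paths computed.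

What sets the transition states apart? I begin with the moving carbon. The charge on C5 at the transition state of the shift away from the group path, 0.28 e, and that at the transition state of the shift onto the substituted carbon path, 0.28 e, are about the same. Next I read the charges on the atoms that C5 leaves and reaches. One route carries C2 with a charge of 0.03 e at the transition state of the shift onto the substituted carbon path and C9 with a charge of -0.08 e. The other carries C2 with a charge of 0.05 e at the transition state of the shift away from the group path and C8 with a charge of -0.13 e.

What about the two products? The reaction energy in electronic energy between the separate, relaxed molecules of the two sides at ωB97M-V/def2-TZVP//B3LYP-D3(BJ)/def2-SVP in the gas phase on the shift onto the substituted carbon path, 5.2 kcal/mol, is higher than that on the shift away from the group path, 0.8 kcal/mol. A last look at the two barriers. The barrier in electronic energy above the reactant at its lowest located minimum at B3LYP-D3(BJ)/def2-SVP in the gas phase on the shift onto the substituted carbon path, 16.3 kcal/mol, is higher than that on the shift away from the group path, 14.4 kcal/mol.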